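`CO/[CH:1]=[CH:8]\[CH:7]=[CH2:3].O=C[CH:6]=[CH2:2]`

At the saddle point the reacting atoms C1, C8, C7, C3, C2 and C6 form a ring of six, and every bond that changes in this step lies in that ring. The diene `CO/[CH:1]=[CH:8]\[CH:7]=[CH2:3]` carries a methoxy group on C1 and ends in the methylene carbon C3; the second molecule, `O=C[CH:6]=[CH2:2]`, carries an aldehyde group on C6 and ends in the methylene carbon C2. Read from the drawn structures, C3-C2 forms and C1-C6 forms, so the two methylene ends are joined, and the carbon that bears the methoxy group is joined to the carbon that bears the aldehyde group. Within the diene, C3-C7 drops to a single bond, C8-C1 drops to a single bond, and C7-C8 rises to a double bond. In the other molecule C2-C6 drops to a single bond. The product is the cyclohexene `CO[C@@H]1C=CCC[C@H]1C=O`, with the two substituents on neighbouring ring carbons. The transition state is endo, with the diene s-cis.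

The saddle point and the minima on both sides were optimised at B3LYP-D3(BJ)/def2-SVP; every other level treated below is a single point on those structures. What is open is a matter of numbers. How high is the barrier at each of the levels applied to this case? What does each give for the reaction energy? By how much does each barrier differ from that of the level of the geometries?

A convention comes before any energy: barriers are counted from the separated molecules; unless something else is named they are given in electronic energy, in the gas phase, at B3LYP-D3(BJ)/def2-SVP. For the barrier, keeping the structures of the saddle point and of the minima on both sides as B3LYP-D3(BJ)/def2-SVP gave them, the barrier in electronic energy above the separated molecules in the gas phase is 10.3 kcal/mol at B3LYP-D3(BJ)/def2-SVP, 14.8 kcal/mol at B3LYP-D3(BJ)/def2-TZVP, 16.9 kcal/mol at M06-2X/def2-TZVP, 8.3 kcal/mol at PBE0-D3(BJ)/def2-SVP and 18.2 kcal/mol at ωB97X-D/def2-TZVP.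

The reaction energies form a separate set. The level of the geometries yields a -39.9 kcal/mol reaction energy in electronic energy between the separate, relaxed molecules of the two sides at B3LYP-D3(BJ)/def2-SVP in the gas phase. With the other basis set the result is a -32.3 kcal/mol reaction energy in electronic energy between the separate, relaxed molecules of the two sides at B3LYP-D3(BJ)/def2-TZVP//B3LYP-D3(BJ)/def2-SVP in the gas phase. Then come a -40.1 kcal/mol reaction energy in electronic energy between the separate, relaxed molecules of the two sides at M06-2X/def2-TZVP//B3LYP-D3(BJ)/def2-SVP in the gas phase and a -49.9 kcal/mol reaction energy in electronic energy between the separate, relaxed molecules of the two sides at PBE0-D3(BJ)/def2-SVP//B3LYP-D3(BJ)/def2-SVP in the gas phase. The remaining single point yields a -40.7 kcal/mol reaction energy in electronic energy between the separate, relaxed molecules of the two sides at ωB97X-D/def2-TZVP//B3LYP-D3(BJ)/def2-SVP in the gas phase.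

The shifts of the barrier are taken in the same order. Going from B3LYP-D3(BJ)/def2-SVP to B3LYP-D3(BJ)/def2-TZVP//B3LYP-D3(BJ)/def2-SVP, in electronic energy in the gas phase, raises the barrier, counted from the separated molecules, by 4.5 kcal/mol. Going from B3LYP-D3(BJ)/def2-SVP to M06-2X/def2-TZVP//B3LYP-D3(BJ)/def2-SVP, in electronic energy in the gas phase, raises the barrier, counted from the separated molecules, by 6.6 kcal/mol. Going from B3LYP-D3(BJ)/def2-SVP to PBE0-D3(BJ)/def2-SVP//B3LYP-D3(BJ)/def2-SVP, in electronic energy in the gas phase, lowers the barrier, counted from the separated molecules, by 2.1 kcal/mol. Going from B3LYP-D3(BJ)/def2-SVP to ωB97X-D/def2-TZVP//B3LYP-D3(BJ)/def2-SVP, in electronic energy in the gas phase, raises the barrier, counted from the separated molecules, by 7.8 kcal/mol.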